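What do the drawings alone show? `CCC[C@@:2]1(C)[CH2:8][C:3](=O)[O:5]1` and `C[C@@:2]1(c2cc(F)cc(F)c2)[CH2:8][C:3](=O)[O:5]1` are both four-membered rings of C2, C8, C3 and O5, with a carbonyl on C3, a methylene at C8 and a methyl group on C2. In both, C8-C3 and C2-O5 break, C8-C2 rises to a double bond and O5-C3 rises to a double bond, giving an alkene and carbon dioxide. The one change sits on C2, an atom of a breaking bond: a propyl group in one member, a 3,5-difluorophenyl group in the other.

What should such a group do? The forecaster pictured positive charge building on C2 at the saddle point. The forecaster reasoned that an aryl group would spread that charge and conjugate with the forming double bond; it thought a propyl group would offer only weak help. It thought the two fluorines would trim the aryl advantage and leave part of it. The forecaster concluded that the 3,5-difluorophenyl member would have the lower barrier and that a definite gap would separate the two.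

Barriers are counted from the reactant at its lowest located minimum; unless something else is named they are given in electronic energy, in the gas phase, at ωB97M-V/def2-TZVP//B3LYP-D3(BJ)/def2-SVP. As for the ranking of the two members, the blind forecast that the 3,5-difluorophenyl member would have the lower barrier does not hold: the barrier in electronic energy above the reactant at its lowest located minimum at ωB97M-V/def2-TZVP//B3LYP-D3(BJ)/def2-SVP in the gas phase for the propyl member, 38.0 kcal/mol, is lower than that for the 3,5-difluorophenyl member, 39.3 kcal/mol. The blind forecast of 3.0 kcal/mol for the gap by which the 3,5-difluorophenyl member would lie below the other, both barriers taken in electronic energy above the reactant at its lowest located minimum at ωB97M-V/def2-TZVP//B3LYP-D3(BJ)/def2-SVP in the gas phase, came out 4.3 kcal/mol too large. What does the exchange on C2 do, counted from one member to the other? The barrier in electronic energy above the reactant at its lowest located minimum at ωB97M-V/def2-TZVP//B3LYP-D3(BJ)/def2-SVP in the gas phase of the 3,5-difluorophenyl member lies 1.3 kcal/mol above that of the propyl member.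

What has to be known about the saddle points? C2-O5 is the bond with the varied carbon at one end. In the calculation, C2-O5 at the transition state of the propyl member, 2.20 Å, is shorter than that bond at the transition state of the 3,5-difluorophenyl member, 2.26 Å. And what of C8-C3, the other breaking bond? C8-C3 at the transition state of the propyl member, 1.76 Å, is longer than that bond at the transition state of the 3,5-difluorophenyl member, 1.71 Å.

Lengths alone leave open how far each bond has come, and that question needs bond orders. The bond orders are of Wiberg's kind, in the IAO basis, at B3LYP-D3(BJ)/def2-SVP. C2-O5 is further along than C8-C3 at the transition state of the propyl member, and at the transition state of the 3,5-difluorophenyl member, C8-C3 is less advanced than C2-O5. How much of the change has been made overall? The mean share of their change in bond order that the two breaking bonds have made at the transition state of the propyl member, 60%, and that at the transition state of the 3,5-difluorophenyl member, 58%, are about the same. How evenly do the two bonds change? The synchronicity at the transition state of the 3,5-difluorophenyl member, 0.55, is smaller than that at the transition state of the propyl member, 0.63. Where on the path does the saddle point stand? The transition state is central in both members.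

And where does each step end? The reaction energy in electronic energy between the separate, relaxed molecules of the two sides at ωB97M-V/def2-TZVP//B3LYP-D3(BJ)/def2-SVP in the gas phase for the propyl member, -5.1 kcal/mol, is higher than that for the 3,5-difluorophenyl member, -7.6 kcal/mol. How do the two barriers look at the level that supplied the geometries? The barrier in electronic energy above the reactant at its lowest located minimum at B3LYP-D3(BJ)/def2-SVP in the gas phase for the propyl member, 33.5 kcal/mol, and that for the 3,5-difluorophenyl member, 32.5 kcal/mol, are about the same.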